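Which way round does the azomethine imine `C=[N+](C)[N-]C(=O)C(F)(F)F` add across the alkyne `C#Cc1cccs1`, and what does each orientation look like at its transition state?

With its atoms labelled, the first molecule is `C[N+:9](=[CH2:2])[N-:8]C(=O)C(F)(F)F`. C2 is a methylene end, doubly bonded to N9. N9 bears a methyl group and the formal positive charge. Its neighbour N8 bears the formal negative charge and a trifluoroacetyl group. The second molecule is `c1csc([C:4]#[CH:3])c1`. Its triple bond joins C3, which carries only a hydrogen, to C4, which carries the thienyl ring.

Each end of the dipole must bond to one alkyne carbon, and there are two ways to pair them. The substituted carbon at nitrogen path is `C[N+:9](=[CH2:2])[N-:8]C(=O)C(F)(F)F.c1csc([C:4]#[CH:3])c1>>C[N:9]1[CH2:2][CH:3]=[C:4](c2cccs2)[N:8]1C(=O)C(F)(F)F`, in which C2-C3 and N8-C4 form. The substituted carbon at carbon path is `C[N+:9](=[CH2:2])[N-:8]C(=O)C(F)(F)F.c1csc([C:4]#[CH:3])c1>>C[N:9]1[CH2:2][C:4](c2cccs2)=[CH:3][N:8]1C(=O)C(F)(F)F`, in which C2-C4 and N8-C3 form. On both paths C2-N9 drops to a single bond and C3-C4 drops from a triple to a double bond. Either way the product is a five-membered ring. In `C[N:9]1[CH2:2][CH:3]=[C:4](c2cccs2)[N:8]1C(=O)C(F)(F)F` the ring runs N9, C2, C3, C4, N8, and the thienyl ring stands on C4 beside N8. In `C[N:9]1[CH2:2][C:4](c2cccs2)=[CH:3][N:8]1C(=O)C(F)(F)F` the ring runs N9, C2, C4, C3, N8, and the thienyl ring stands on C4 beside C2.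

The forecaster reasoned that the trifluoroacetyl group would pull density from the nitrogen end, and that the dipole would therefore accept density from the alkyne. The forecaster thought that the accepting orbital would be concentrated on C2, next to the positively charged N9. It reasoned that the donating orbital of the alkyne would be largest at C3, since the thienyl ring would share the density on C4. The forecaster expected that C2 would pair with C3, which would put C4 onto N8. It argued that any positive character on the alkyne should sit on C4, where the thienyl ring could delocalize it. The reverse orientation would leave that charge on a bare terminal carbon. The forecaster judged that the substituted carbon at nitrogen path would have the lower barrier, and it also guessed the size of the gap.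

Unless the sentence names something else, read every energy as electronic energy at ωB97M-V/def2-TZVP on geometries from B3LYP-D3(BJ)/def2-SVP in the gas phase and every barrier as measured from the separated molecules. The blind forecast that the substituted carbon at nitrogen path would have the lower barrier holds: the barrier in electronic energy above the separated molecules at ωB97M-V/def2-TZVP//B3LYP-D3(BJ)/def2-SVP in the gas phase on the substituted carbon at nitrogen path, 10.7 kcal/mol, is lower than that on the substituted carbon at carbon path, 13.0 kcal/mol. On the width of the gap, the blind forecast of 3.0 kcal/mol for the gap by which the substituted carbon at nitrogen path would lie below the other, both barriers taken in electronic energy above the separated molecules at ωB97M-V/def2-TZVP//B3LYP-D3(BJ)/def2-SVP in the gas phase, came out 0.7 kcal/mol too large, which counts as a hit.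

The substituted carbon at nitrogen path is favoured over the substituted carbon at carbon path, of the paths computed. Expressed as a difference, the barrier in electronic energy above the separated molecules at ωB97M-V/def2-TZVP//B3LYP-D3(BJ)/def2-SVP in the gas phase of the substituted carbon at nitrogen path lies 2.3 kcal/mol below that of the substituted carbon at carbon path.

The two transition states come next, each with its pair of forming bonds. By bond order is meant the Wiberg bond order in the IAO basis, at B3LYP-D3(BJ)/def2-SVP. Start with the pairing of C2 with C3 and N8 with C4. The optimised structure has lengths of 1.99 Å for C2-C3 and 3.12 Å for N8-C4 at the transition state of the substituted carbon at nitrogen path, along with a synchronicity of 0.26 at the transition state of the substituted carbon at nitrogen path. At the transition state of the substituted carbon at nitrogen path, N8-C4 is less advanced than C2-C3. On average the two forming bonds stand at 25% of their change in bond order at the transition state of the substituted carbon at nitrogen path.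

Now the pairing of C2 with C4 and N8 with C3. Here the optimised structure has lengths of 2.30 Å for C2-C4 and 2.22 Å for N8-C3 at the transition state of the substituted carbon at carbon path, along with a synchronicity of 0.93 at the transition state of the substituted carbon at carbon path. At the transition state of the substituted carbon at carbon path, C2-C4 and N8-C3 are about equally far along. On average the two forming bonds stand at 26% of their change in bond order at the transition state of the substituted carbon at carbon path.

Set side by side, the synchronicity at the transition state of the substituted carbon at carbon path, 0.93, is larger than that at the transition state of the substituted carbon at nitrogen path, 0.26. On the share of bond change reached, the mean share of their change in bond order that the two forming bonds have made at the transition state of the substituted carbon at carbon path, 26%, and that at the transition state of the substituted carbon at nitrogen path, 25%, are about the same. The transition state is early in both paths.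

Two comparisons complete the answer. For the two ring products, the reaction energy in electronic energy between the separate, relaxed molecules of the two sides at ωB97M-V/def2-TZVP//B3LYP-D3(BJ)/def2-SVP in the gas phase on the substituted carbon at nitrogen path, -57.8 kcal/mol, is higher than that on the substituted carbon at carbon path, -59.4 kcal/mol. For the barriers on the geometries' own method, the barrier in electronic energy above the separated molecules at B3LYP-D3(BJ)/def2-SVP in the gas phase on the substituted carbon at nitrogen path, 1.2 kcal/mol, is lower than that on the substituted carbon at carbon path, 6.9 kcal/mol.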